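Bonds to make and break in `FC(F)(F)c1cccc([C:7]2=[CH:9][CH2:4]O[CH2:6]2)c1>>FC(F)(F)c1cccc(-[c:7]2[cH:9][cH:4]o[cH:6]2)c1.[H][H]`: H4-H6 forms, while H4-C4 and C6-H6 break.

As drawn, from left to right, this step is a loss of dihydrogen from a five-membered ring (a 1,4-elimination across the ring).

Note to self on the left side: it is one neutral molecule, a dihydrofuran whose ring has five members, with a phenyl group on C7 and a trifluoromethyl group meta to that link on the phenyl ring. The right side is two neutral molecules: the furan, still carrying that aryl group on C7, and dihydrogen, made of H4 and H6 alone.

C4 and C6 are the two methylene carbons of the starting ring, and each is attached to the ring oxygen. Each carries two hydrogens on the left, H4 being one of the pair on C4 and H6 one of the pair on C6, and each has one hydrogen on the right. C4 and C6 share no bond, so H4 and H6 start out on separate carbons.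

The ring on the left has one double bond, C9-C7, and it drops to a single bond in the furan as drawn with alternating bonds. C4-C9 rises to a double bond. C7-C6 rises to a double bond as well. At the old double bond, C7 bears the aryl group and no hydrogen, and C9 bears one hydrogen.

The geometries, the harmonic frequencies and the energies all come from one level, B3LYP-D3(BJ)/def2-SVP in the gas phase; in this class one molecule becomes two; for both reaction energies the reactant side's energy is taken off the product side's: a difference between the separate, relaxed molecules of the two sides.

For this step the calculation gives a reaction energy of 13.5 kcal/mol in electronic energy and of 5.9 kcal/mol with zero-point energy: its correction is -7.6 kcal/mol.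

Every vibration keeps some energy even at absolute zero, its zero-point energy; one molecule ends as two, so some vibrations have turned into free motion, and the product side holds less zero-point energy.

Over 8,144 computed steps of every class in which one molecule becomes two (up to 24 non-hydrogen atoms), -3.8 kcal/mol is the median correction, and from -5.0 kcal/mol to -2.4 kcal/mol lie four in five; for a step whose class is not counted, that gives: electronic reaction energy less 3.8 kcal/mol, margin 1.4 kcal/mol.

Counting this class alone, 210 steps give a median correction of -7.7 kcal/mol, four in five between -8.9 kcal/mol and -7.6 kcal/mol; this step lies at the upper end of that range.

The reaction energy with zero-point energy of a further step of this class is estimated by its electronic reaction energy less 7.7 kcal/mol, the margin being 1.2 kcal/mol (how far that range reaches from its median); a margin here is on the correction alone, not on the reaction energy's own accuracy.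

On this step, by the count of molecules alone, 13.5 kcal/mol less 3.8 kcal/mol gives 9.7 kcal/mol, 3.8 kcal/mol from the computed 5.9 kcal/mol: outside the count's margin of 1.4 kcal/mol.

With the class's median instead, 13.5 kcal/mol less 7.7 kcal/mol makes 5.8 kcal/mol, 0.1 kcal/mol away from the computed 5.9 kcal/mol, inside the class's margin of 1.2 kcal/mol; of the two the class's rule lands nearer.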